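`Nc1nn2c([CH:4]=[O:6])c(-c3ccccc3)nc2s1.[RuH2:5]<-1<-2(<-[C-]#[O+])<-[P](C(C)C)(C(C)C)CC[NH:3]1CC[P]2(C(C)C)C(C)C`

My organic partner is an aldehyde: C4 carries O6 and is bound to a fused heteroaromatic ring pair, which also bears a phenyl group and an amino group. Beside it lies a ruthenium pincer dihydride.

`Nc1nn2c([CH:4]=[O:6])c(-c3ccccc3)nc2s1.[RuH2:5]<-1<-2(<-[C-]#[O+])<-[P](C(C)C)(C(C)C)CC[NH:3]1CC[P]2(C(C)C)C(C)C>>Nc1nn2c([CH2:4][O-:6])c(-c3ccccc3)nc2s1.[RuH+:5]<-1<-2(<-[C-]#[O+])<-[NH:3](CC[P]1(C(C)C)C(C)C)CC[P]2(C(C)C)C(C)C`

What happens here is the shift of a hydride from a pincer complex of ruthenium to a carbonyl group, as far as the ion pair. At the start the two molecules form one complex. The ligands on Ru5 at the start include carbon monoxide and an amine pincer with two diisopropylphosphino arms. I see H5 and a second hydride on Ru5. N3 is bonded to Ru5, and N3 carries H3. As drawn, C4-H5 forms while Ru5-H5 breaks. I take H5 as my moving atom. A neural network potential named OrbMol v2 supplied energies and coordinates. I keep those two partners in mind.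

The forecaster saw the structures, the type of step, the method and a remark on the start, and no number. The forecaster judged that H5 sat opposite the other hydride or a strongly donating ligand, which left Ru5-H5 weak and very hydridic. It reasoned that the two electron-rich phosphino arms and the amine more than made up for the density withdrawn by the carbon monoxide. It judged C4 a good acceptor, attached as it was to a fused ring that it took for electron-poor (probably mistakenly, as the ring is π-rich at that position and donates into the carbonyl), with the distant amino group only slightly tempering this. It expected H3 to hydrogen-bond to O6, pre-organising the outer-sphere approach and stabilising the developing negative charge, and it reasoned that this bifunctional help kept the barrier low despite the charge separation. It reasoned that the alkoxide stayed in tight contact with the cation through that hydrogen bond and near the vacated metal site, with the ring spreading some charge (a mistake, as the saturated C4 cuts O6 off from conjugation with the ring), and it expected a step about thermoneutral or slightly downhill. It expected an early saddle point, with Ru5-H5 stretched only modestly and C4-H5 still long, well short of full bonding.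

OrbMol v2 approximates ωB97M-V/def2-TZVPD; a small network trained at that level on like steps corrected its electronic energies. Now I turn to the energies. Gas-phase electronic energy is meant, measured from the starting form. I find a climb of 7.0 kcal/mol to the saddle point. The barrier counts from a single arrangement and conformer of the partners, and a lower one is not ruled out. For the barrier the guess stood at 9.0 kcal/mol, 2.0 kcal/mol too high. Where does the step end? The second minimum sits 5.0 kcal/mol above the first. On end minus start the forecaster gave -2.0 kcal/mol, which is 7.0 kcal/mol too low. That leaves a return barrier of 2.0 kcal/mol. One barrier of the step, forward or back, is near the error of the method. Zero-point energy is not part of the electronic energies, while a hydrogen moves in this step.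

How far has H5 travelled at the top? C4-H5 stands at 1.57 Å at the saddle. For C4-H5 in the transition structure the forecast was 1.60 Å, 0.03 Å too long. Ru5-H5 measures 1.75 Å at the transition state. The guess for Ru5-H5 at the saddle point, 1.85 Å, lay 0.10 Å too long. I check the carbonyl and the metal next. O6-C4 measures 1.25 Å at the saddle. Ru5-N3 stands at 2.17 Å in the transition state. Then I look at the proton. O6···H3 reads 1.81 Å at the saddle, and N3-H3 is 1.03 Å in the transition structure. I read the angles too. The angle Ru5-H5-C4 is 143° in the transition state, and the angle N3-H3-O6 measures 153° at the saddle. Now I look at the final form. At the end H5 still bridges to Ru5, although the drawing gives no bond. H3 stays on N3, and at the end it holds O6 in an ion pair, and its own move was not followed. No bond lengths are given for the start and the end, as too few were checked. The remaining steps of the cycle were not computed.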